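`CN(C)C(=O)[CH:4]=[N+:7]=[N-:8].COC[C:6]#[CH:9]>>COC[C:6]1=[CH:9][C@H:4](C(=O)N(C)C)[N:7]=[N:8]1`

`CN(C)C(=O)[CH:4]=[N+:7]=[N-:8].CCO[C:6]#[CH:9]>>CCO[C:6]1=[CH:9][C@@H:4](C(=O)N(C)C)[N:7]=[N:8]1`

Read from left to right, both reactions drawn here are of one class: each is a 1,3-dipolar cycloaddition of a diazo compound to an alkyne.

What stays the same in the methoxymethyl member and the ethoxy member is the diazo compound, a dimethylamide whose carbonyl carbon is attached to C4. C4 carries one hydrogen and is doubly bonded to N7; N7, with the formal positive charge, is doubly bonded to the terminal N8, with the formal negative charge. The partner in each member is a terminal alkyne, with C9 bearing hydrogen and C6 bearing the substituent. In the same step, two bonds form: C4-C9 and N8-C6. No bond is drawn as breaking outright. C4-N7 drops to a single bond, and the C9-C6 triple bond drops to a double bond. The one group that is changed sits on C6, an atom that gains a bond. In the methoxymethyl member, C6 carries a methylene carbon joined to the oxygen of a methyl ether; in the ethoxy member, C6 carries the oxygen of the ethoxy group directly. Each product is a neutral five-membered ring of C4, C9, C6, N8 and N7, with a double bond between C6 and C9 and another between N7 and N8. C4 holds its hydrogen and the dimethylamide group, and the substituent stays on C6.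

A barrier means, for both members, the height above the separated molecules; the kind of energy and the medium stay the same throughout: electronic energy, in the gas phase; no lower barrier is named where the two lie within 1.0 kcal/mol; the geometries come from B3LYP-D3(BJ)/def2-SVP for both levels.

At B3LYP-D3(BJ)/def2-SVP the calculation gives 14.0 kcal/mol for the methoxymethyl member and 16.5 kcal/mol for the ethoxy member; between the two lies a gap of 2.5 kcal/mol, the methoxymethyl member being the lower.

At ωB97M-V/def2-TZVP the barrier is 18.8 kcal/mol for the methoxymethyl member and 22.3 kcal/mol for the ethoxy member; between the two lies a gap of 3.5 kcal/mol, the methoxymethyl member being the lower.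

Between B3LYP-D3(BJ)/def2-SVP and ωB97M-V/def2-TZVP the two barriers move by +4.8 kcal/mol (the methoxymethyl member) and +5.8 kcal/mol (the ethoxy member); the gap, the ethoxy member's barrier less the methoxymethyl member's, goes from +2.5 kcal/mol to +3.5 kcal/mol: a move of 1.0 kcal/mol.

Across 407 counted pairs of 380 reactions in this class, by size, the median move is 3.6 kcal/mol for a barrier and 0.4 kcal/mol for a gap, and eight gaps of ten move by 1.1 kcal/mol or less; of the 282 pairs whose gap is called at B3LYP-D3(BJ)/def2-SVP, the order at ωB97M-V/def2-TZVP is the same in 258, the reverse in 5 and too close to call in 19; this pair is among those counted.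

When a further pair of the class is taken up, the gap at B3LYP-D3(BJ)/def2-SVP stands for the gap at ωB97M-V/def2-TZVP, give or take 1.1 kcal/mol in eight cases of ten; a barrier by itself moves by 3.6 kcal/mol in the median, at least twice as far as a gap (0.4 kcal/mol); the 1.1 kcal/mol comes from the spread of the gaps' moves and says nothing of the error of either level.

For this pair the gap's move is 1.0 kcal/mol: within the 1.1 kcal/mol that covers eight cases of ten; the order of the two holds, with the methoxymethyl member the lower at B3LYP-D3(BJ)/def2-SVP as at ωB97M-V/def2-TZVP.

How often such an estimate holds was counted on some computed cases of the class; for further cases it may hold less often.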